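`C[O:3][C:9]Cl.C[SiH:2](C)C1CC1`

Notes for later, one step, read from the structures. Start with C9: as drawn it has two neighbours, O3 of the methoxy group and a chlorine. O3 sits right next to the reacting carbon and carries one methyl group. Then Si2: it holds two methyl groups, a cyclopropyl ring and the hydrogen H2. The cyclopropyl ring is a three-membered ring of carbons. The reaction as drawn: `C[O:3][C:9]Cl.C[SiH:2](C)C1CC1>>C[O:3][C@H:9](Cl)[Si:2](C)(C)C1CC1`. The step drawn here, read from left to right, is an insertion of a singlet carbene into the Si-H bond of a hydrosilane.

Now compare the two sides. On the right, C9 holds four different neighbours: O3, the chlorine, Si2 and the former H2. Si2 keeps both methyl groups and the cyclopropyl ring, and its fourth neighbour is now C9 where H2 stood. The drawing therefore asks for three bond changes among the atoms C9, Si2 and H2: C9-Si2 forms, C9-H2 forms, Si2-H2 breaks. O3 and the chlorine both stay on C9 in the drawing, and the cyclopropyl ring stays closed.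

Two conventions go down here for reference. Unless the sentence names something else, read every energy as electronic energy at B3LYP-D3(BJ)/def2-SVP in the gas phase and every barrier as measured from the complex of the two partners. For the bonds, bond orders are Wiberg bond orders in the IAO basis.

Where do C9, Si2 and H2 stand at a point on the climb? Once 23% of the stretch of the path in which the bonds change lies behind, the electronic energy at B3LYP-D3(BJ)/def2-SVP in the gas phase has come to 7.2 kcal/mol above the complex of the two partners; C9-Si2 measures 2.65 Å (bond order 0.13), C9-H2 measures 2.17 Å (0.07), Si2-H2 measures 1.50 Å (0.83).

Where does the transition state lie? The transition state is reached at 66% of the stretch of the path in which the bonds change. And how high is it? The climb to it comes out as a 12.1 kcal/mol barrier at B3LYP-D3(BJ)/def2-SVP in the gas phase, in electronic energy, above the complex of the two partners. Right beside it stands a 12.2 kcal/mol barrier at ωB97M-V/def2-TZVP//B3LYP-D3(BJ)/def2-SVP in the gas phase, in electronic energy, above the complex of the two partners.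

How far have the three forming and breaking bonds come at that saddle point? Early or late is judged here by the bond orders: on average the three forming and breaking bonds have come 41% of their way at the transition state (early under 40%, late over 60%), which makes it central; the place on the way, in per cent of the stretch, is a second measure. The path runs in one stage.

What has become of Si2-H2 on the far side of the saddle point, and what do C9-H2 and C9-Si2 look like there? Once 97% of the stretch of the path in which the bonds change lies behind, the electronic energy at B3LYP-D3(BJ)/def2-SVP in the gas phase has come to 14.4 kcal/mol below the complex of the two partners; C9-Si2 measures 1.99 Å (bond order 0.74), C9-H2 measures 1.14 Å (0.89), Si2-H2 measures 2.07 Å (0.05).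

The point at 97% of that stretch is not the path's end: its energy stands 45.3 kcal/mol above the minimum at the product end of the path. The step as a whole comes to a -59.7 kcal/mol reaction energy at B3LYP-D3(BJ)/def2-SVP in the gas phase, in electronic energy, between the minima at the two ends of the path.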